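In `O=C1CC[N+:8](=[CH2:2])[N-:6]1.c1cc([C:1]#[CH:9])co1>>O=C1CC[N:8]2[CH2:2][CH:9]=[C:1](c3ccoc3)[N:6]12` the bonds to be made are C2-C9 and N6-C1, and nothing is drawn as broken outright.

As drawn, from left to right, this step is a 1,3-dipolar cycloaddition of an azomethine imine to an alkyne.

What does the azomethine imine look like? `[CH2:2]=[N+:8]1CCC(=O)[N-:6]1` is a five-membered ring of two adjacent nitrogens, two methylene carbons and a carbonyl carbon. N8 carries the positive charge and an exocyclic double bond to the methylene carbon C2. N6 carries the negative charge and is bonded to N8 and to the carbonyl carbon.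

What does the alkyne bring? `[CH:9]#[C:1]c1ccoc1` is a terminal alkyne: C9 bears one hydrogen, and C1 bears a furan ring through that ring's beta carbon.

Which end meets which? C2 joins the terminal carbon C9, and N6 joins C1, the alkyne carbon that bears the furan. C2-N8 drops to a single bond, and C9-C1, drawn triple, is a double bond in the product.

What is new in `O=C1CC[N:8]2[CH2:2][CH:9]=[C:1](c3ccoc3)[N:6]12`? A new five-membered ring of N8, C2, C9, C1 and N6 shares both nitrogens with the old ring, and both nitrogens are neutral.

Geometries from B3LYP-D3(BJ)/def2-SVP; on them electronic energies in the gas phase, barriers from the separated molecules. From B3LYP-D3(BJ)/def2-SVP to B3LYP-D3(BJ)/def2-TZVP this step's barrier goes from 3.8 kcal/mol to 8.0 kcal/mol: by +4.2 kcal/mol. Of its class 392 steps are computed alike: for them that move has a median of +4.2 kcal/mol, and eight of ten lie between +3.2 kcal/mol and +5.2 kcal/mol: this step lies inside that span. To estimate the barrier at B3LYP-D3(BJ)/def2-TZVP of a next step computed alike, take its barrier at B3LYP-D3(BJ)/def2-SVP, add the median of the class and keep 1.0 kcal/mol as allowance; eight of ten or more of the counted steps lay inside. If nothing is added, this step's barrier at B3LYP-D3(BJ)/def2-SVP is 4.2 kcal/mol off the one at B3LYP-D3(BJ)/def2-TZVP; the sum with the median is 8.0 kcal/mol, 0.0 kcal/mol the distance left: within the allowance. This step is one of the 392 steps counted.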